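`c1cc(/[N:3]=[CH:8]/[C:2]2=[C:1]([CH3:7])CCCC2)co1`

N3 carries a furan ring, bonded through a ring carbon, and stands in a double bond to C8. C8 bears one hydrogen and joins C2, a member of a carbocycle. The neighbouring ring atom C1 is double-bonded to C2 and carries the methyl carbon C7, and H7 is one of the hydrogens on C7. The step as drawn is `c1cc(/[N:3]=[CH:8]/[C:2]2=[C:1]([CH3:7])CCCC2)co1>>c1cc([NH:3]/[CH:8]=[C:2]2/CCCC[C:1]2=[CH2:7])co1`. As drawn, from left to right, this step is a [1,5] sigmatropic shift of hydrogen from a methyl group, cis to the imine carbon and facing the lone pair of nitrogen, to the nitrogen of a 1-azadiene, giving a dienamine. H7-C7 breaks and H7-N3 forms. C8-N3 drops to a single bond, C1-C2 drops to a single bond, C7-C1 rises to a double bond and C2-C8 rises to a double bond.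

What could one say of this from the structures alone? The forecaster reasoned that H7-C7 would break as H7-N3 formed and that the pi system would reorganise in the same motion. A single stage through one transition state should therefore be the shape of the path. It reasoned that the step would be close to thermoneutral, so the transition state should be central. The forecaster thought the ring would preorganise the reacting chain and so should lower the barrier, but H7 would still have to leave an ordinary methyl group. The forecaster judged that nitrogen would be the better acceptor and that H7-C7 should therefore change slightly before H7-N3.

Now to the path itself. For the energies, unless something else is named, barriers are counted from the minimum at the reactant end of the path and given in electronic energy, in the gas phase, at B3LYP-D3(BJ)/def2-SVP. By bond order is meant the Wiberg bond order in the IAO basis, by charge the IAO charge.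

H7 is the atom to watch: how far does it stand from N3 on the climb, and how much of H7-C7 is there? 7% into the stretch of the path in which the bonds change, the electronic energy at B3LYP-D3(BJ)/def2-SVP in the gas phase stands at 10.4 kcal/mol above the minimum at the reactant end of the path; H7-N3 is 1.86 Å long (bond order 0.06), H7-C7 is 1.10 Å long (0.87).

Where does the transition state lie? 43% of the stretch of the path in which the bonds change lies before the transition state. For the position of the saddle, the blind forecast that the transition state would be central holds: judged by how far the bond changes have come at the transition state, 53% on average (under 40% early, over 60% late), the transition state is central; the per cent of the stretch says where it lies on the way, which is another measure.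

What does it cost to reach that saddle? The calculation gives a barrier of 30.8 kcal/mol at ωB97M-V/def2-TZVP//B3LYP-D3(BJ)/def2-SVP in the gas phase, in electronic energy, above the minimum at the reactant end of the path. Next to it stands a barrier of 26.6 kcal/mol at B3LYP-D3(BJ)/def2-SVP in the gas phase, in electronic energy, above the minimum at the reactant end of the path. The blind forecast of 34.0 kcal/mol for the barrier in electronic energy above the minimum at the reactant end of the path at B3LYP-D3(BJ)/def2-SVP in the gas phase lies 7.4 kcal/mol over the calculated value.

Does H7-C7 really let go in step with H7-N3, or does one of them run ahead? At the transition state, H7-C7 and H7-N3 are about equally far along. H7-C7 has made half of its change by 41% of the stretch of the path in which the bonds change, and H7-N3 has made half of its change by 43% of that stretch. Concerning the sequence, the blind forecast that H7-C7 would change before H7-N3 along the path stays open: the calculation does not settle it.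

One stage or several? The forecast that the path would run in one stage holds: the path runs in one stage.

Look next at H7 beyond the saddle: how much of H7-C7 remains, and how short has H7-N3 become? 52% into the stretch of the path in which the bonds change, the electronic energy at B3LYP-D3(BJ)/def2-SVP in the gas phase stands at 24.1 kcal/mol above the minimum at the reactant end of the path; H7-N3 is 1.16 Å long (bond order 0.62), H7-C7 is 1.55 Å long (0.26). At 52% of that stretch the path is not yet at its end: the energy there lies 16.4 kcal/mol above the minimum at the product end of the path. The step as a whole has a 7.7 kcal/mol reaction energy at B3LYP-D3(BJ)/def2-SVP in the gas phase, in electronic energy, between the minima at the two ends of the path. At this level the step is more uphill than the forecaster's guess of close to thermoneutral.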